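What sits where, straight from the drawing of `[CH:5]#[N+:8][O-:4].O=C1C=CC(=O)[CH:1]=[C:7]1Br>>O=C1C=CC(=O)[C@@H:1]2[O:4][N:8]=[CH:5][C@:7]12Br`. On the ring, C7 carries the bromine and C1 carries a hydrogen. Both are alkene carbons, joined by a double bond, and each has a ring carbonyl carbon as its neighbour. The other partner is tiny: C5 bears one hydrogen, N8 between C5 and O4 has the positive formal charge, and O4 has the negative one. Two bonds form, C5-C7 and O4-C1, while C7-C1 drops to a single bond and C5-N8 drops from a triple to a double bond. The product has a five-membered ring fused to the six-membered ring.

The step drawn here, read from left to right, is a 1,3-dipolar cycloaddition of a nitrile oxide to an alkene.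

Now to what one would expect from these structures alone. The forecaster reasoned that the filled orbital of the dipole would meet the empty orbital of the alkene. It expected this to lower the barrier against an unactivated alkene. The forecaster thought that the bromine on C7 would raise the barrier over that of the bare alkene. The forecaster judged that trading two pi bonds for two sigma bonds should release a great deal of energy. It expected part of that to be given back through the lost conjugation of the alkene and through the new fused ring.

So how high is the climb? From here on, unless something else is named, barriers are counted from the separated molecules and given in electronic energy, in the gas phase, at ωB97M-V/def2-TZVP//B3LYP-D3(BJ)/def2-SVP. The calculation finds a 13.7 kcal/mol barrier at ωB97M-V/def2-TZVP//B3LYP-D3(BJ)/def2-SVP in the gas phase, in electronic energy, above the separated molecules. The blind forecast of 9.0 kcal/mol for the barrier in electronic energy above the separated molecules at ωB97M-V/def2-TZVP//B3LYP-D3(BJ)/def2-SVP in the gas phase came out 4.7 kcal/mol too low.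

Next, the same saddle point in other kinds of energy. Adding the vibrational zero-point term, the climb stands at a 14.8 kcal/mol barrier at ωB97M-V/def2-TZVP//B3LYP-D3(BJ)/def2-SVP in the gas phase, in electronic energy with zero-point energy, above the separated molecules. Enthalpy brings a 13.9 kcal/mol barrier at ωB97M-V/def2-TZVP//B3LYP-D3(BJ)/def2-SVP in the gas phase, in enthalpy, above the separated molecules. The free energy of activation is the free energy of the saddle point minus that of the starting molecules, and it is the quantity that enters a rate constant. Here the calculation arrives at a 26.3 kcal/mol barrier at ωB97M-V/def2-TZVP//B3LYP-D3(BJ)/def2-SVP in the gas phase, in free energy (harmonic, 1 atm), above the separated molecules. Switching the treatment of the low modes leaves a 26.5 kcal/mol barrier at ωB97M-V/def2-TZVP//B3LYP-D3(BJ)/def2-SVP in the gas phase, in free energy (low modes after Grimme, 1 atm), above the separated molecules. Switching the standard state leaves a 24.4 kcal/mol barrier at ωB97M-V/def2-TZVP//B3LYP-D3(BJ)/def2-SVP in the gas phase, in free energy (harmonic, 1 M), above the separated molecules. With both switches, the climb stands at a 24.6 kcal/mol barrier at ωB97M-V/def2-TZVP//B3LYP-D3(BJ)/def2-SVP in the gas phase, in free energy (low modes after Grimme, 1 M), above the separated molecules.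

Now keep the geometries and vary the level. The barrier in electronic energy above the separated molecules in the gas phase, always with the saddle point and the minima on both sides as optimised at B3LYP-D3(BJ)/def2-SVP, comes to 9.5 kcal/mol at B3LYP-D3(BJ)/def2-SVP, 17.0 kcal/mol at M06-2X/def2-TZVP, 13.3 kcal/mol at ωB97X-D/def2-SVP, 16.6 kcal/mol at ωB97X-D/def2-TZVP and 13.7 kcal/mol at ωB97M-V/def2-TZVP. Read as shifts, in electronic energy in the gas phase, the change from B3LYP-D3(BJ)/def2-SVP to ωB97X-D/def2-SVP//B3LYP-D3(BJ)/def2-SVP raises the barrier, counted from the separated molecules, by 3.8 kcal/mol. Likewise, in electronic energy in the gas phase, the change from B3LYP-D3(BJ)/def2-SVP to ωB97X-D/def2-TZVP//B3LYP-D3(BJ)/def2-SVP raises the barrier, counted from the separated molecules, by 7.1 kcal/mol. And for the remaining functional, in electronic energy in the gas phase, the change from B3LYP-D3(BJ)/def2-SVP to M06-2X/def2-TZVP//B3LYP-D3(BJ)/def2-SVP raises the barrier, counted from the separated molecules, by 7.5 kcal/mol.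

Last, where the step leads. The path ends on a -32.3 kcal/mol reaction energy at ωB97M-V/def2-TZVP//B3LYP-D3(BJ)/def2-SVP in the gas phase, in electronic energy, between the minima at the two ends of the path. Its ends also show a -24.0 kcal/mol reaction energy at B3LYP-D3(BJ)/def2-SVP in the gas phase, in electronic energy, between the minima at the two ends of the path. The two sides give a -37.8 kcal/mol reaction energy at ωB97M-V/def2-TZVP//B3LYP-D3(BJ)/def2-SVP in the gas phase, in electronic energy, between the separate, relaxed molecules of the two sides. The blind forecast of -36.0 kcal/mol for the reaction energy in electronic energy between the separate, relaxed molecules of the two sides at ωB97M-V/def2-TZVP//B3LYP-D3(BJ)/def2-SVP in the gas phase came out 1.8 kcal/mol too high, which counts as a hit.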